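Groups around the reacting atoms, from the drawing `c1(OC[CH:8]=[CH2:1])[c:3]cc(cc1S(=O)(N)=O)-c1nnc(Nc2ccc(S(=O)(=O)N)cc2)c2ccccc12>>O=S(=O)(N)c1ccc(cc1)Nc1c2ccccc2c(-c2cc(c3[c:3](c2)[C@H:8]([CH2:1])CO3)S(N)(=O)=O)nn1`: C3 is an aryl carbon with an open valence. One ring neighbour of C3 carries the allyl ether oxygen, and the ring carbon beyond that one holds a sulfonamide group. The other ring neighbour of C3 carries hydrogen, and the next ring carbon holds the heteroaryl group. C8 is the inner alkene carbon of the allyl group, and C1 is its terminal methylene.

This is a five-membered ring closure by an aryl radical onto an allyl group. C8-C3 forms and C1-C8 turns into a single bond. In the product, C1 is a methylene with the open valence, attached to C8.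

The forecaster reasoned that the aryl radical should be very reactive, with its unpaired electron in an in-plane orbital of strong s character. It reasoned that the new bond should be much stronger than the alkene pi bond lost, so the transition state should be early. The forecaster expected neither the sulfonamide group nor the heteroaryl group to change the barrier much. It reasoned that such closures should be extremely fast. Freezing the rotations of the allyl chain should cost some entropy and add to the free-energy barrier. The forming bond should stay long, since the very reactive aryl radical would favour a long distance, though the ring constraint should pull it in slightly.

Now the geometry. The computation yields a C8-C3 length of 2.31 Å at the saddle point and a C8-C3 distance of 1.52 Å in the path's last minimum. The blind guess of 2.28 Å for C8-C3 in the transition structure is 0.03 Å shorter than the calculated value. For the alkene bond, the three structures give a C1-C8 distance of 1.32 Å at the path's start, a C1-C8 distance of 1.34 Å at the saddle and a C1-C8 distance of 1.48 Å at the product end.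

Next, the energies: gas-phase free energy (1 atm, 298 K, low modes after Grimme) is meant, measured from the minimum at the start of the path. Both geometries and energies rest on a neural network potential named OrbMol v2. The closure comes out with a 3.4 kcal/mol barrier. The blind forecast of 7.0 kcal/mol for the barrier lies 3.6 kcal/mol over the calculated value. Overall, the step has a reaction energy of -32.7 kcal/mol between the two end minima. The path began from a single initial conformer. The potential was fitted to ωB97M-V in def2-TZVPD.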